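`C/C(c1ccncc1)=[C:8]1/[CH2:6][C:3](=O)[O:5]1`

The structures as drawn place a methyl group and a pyridine ring, joined through the ring carbon opposite its nitrogen, on the exocyclic alkene carbon attached to C8, and two hydrogens on C6: `C/C(c1ccncc1)=[C:8]1/[CH2:6][C:3](=O)[O:5]1>>CC(c1ccncc1)=[C:8]=[O:5].O=[C:3]=[CH2:6]`. As drawn, from left to right, this step is a [2+2] cycloreversion of a 4-alkylidene beta-lactone to two ketenes. The reactant holds a four-membered ring of C8, C6, C3 and O5. C8 is the alkene carbon of this ring: it bears the double bond to the exocyclic carbon and has single bonds to C6 and O5. C6 is the methylene carbon, with single bonds to C8 and C3. C3 is the carbonyl carbon of the lactone; beside its double bond to the exocyclic oxygen it has single bonds to C6 and O5. O5 is the ring oxygen, linking C3 to C8. Every bond of the ring takes part in the change, while the bonds of the methyl group and the pyridine ring stand outside it. Two bonds break, and they share no atom: C6-C8, between the methylene carbon and the alkene carbon, and C3-O5, the bond from the carbonyl carbon to the ring oxygen. The other two ring bonds, C6-C3 and O5-C8, each rise to a double bond. The four ring atoms end up in two molecules. C8 now bears a double bond to O5 beside its double bond to the carbon with the methyl group and the pyridine ring, in `CC(=C=O)c1ccncc1`. C3 now bears a double bond to C6 beside its double bond to the carbonyl oxygen, and C6 keeps its two hydrogens, in `C=C=O`. Both barriers are electronic energies in the gas phase, counted from the reactant at its lowest located minimum, on geometries from B3LYP-D3(BJ)/def2-SVP. -4.1 kcal/mol: by so much this step's barrier moves from B3LYP-D3(BJ)/def2-SVP, 46.2 kcal/mol, to B3LYP-D3(BJ)/def2-TZVP, 42.1 kcal/mol. For that change the class's median is -4.1 kcal/mol over 42 steps computed alike; eight of ten lie between -4.5 kcal/mol and -3.4 kcal/mol; this step lies inside that span. In eight of ten or more of these steps the class's median, added to the barrier at B3LYP-D3(BJ)/def2-SVP, gave the barrier at B3LYP-D3(BJ)/def2-TZVP to within 0.7 kcal/mol: on a next step of the class computed alike allow for that much. For this step the sum is 42.1 kcal/mol and the barrier at B3LYP-D3(BJ)/def2-TZVP 42.1 kcal/mol: 0.0 kcal/mol apart, within the allowance; with nothing added the two barriers lie 4.1 kcal/mol apart; this step is itself among the 42 steps counted.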